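`COC(=O)c1ccc(/[CH:6]=[CH:8]/[CH2:3][O:7][CH:2]=[CH2:5])cc1`

What has to happen to the bonds? C5-C6 forms and O7-C3 breaks. In the drawn structures C2-O7 rises to a double bond and C3-C8 rises to a double bond, while C5-C2 drops to a single bond and C8-C6 drops to a single bond. The whole change reads `COC(=O)c1ccc(/[CH:6]=[CH:8]/[CH2:3][O:7][CH:2]=[CH2:5])cc1>>COC(=O)c1ccc([C@H:6]([CH2:5][CH:2]=[O:7])[CH:8]=[CH2:3])cc1`. The reactant `[CH2:5]=[CH:2][O:7][CH2:3]/[CH:8]=[CH:6]/c1ccc(C(=O)OC)cc1` holds a vinyl ether oxygen, O7, tied to the methylene C3, and C6 bears the benzene ring with the methyl ester group. In the product `[CH2:3]=[CH:8][C@@H:6]([CH2:5][CH:2]=[O:7])c1ccc(C(=O)OC)cc1` that same C6 is a stereocentre, O7 belongs to an aldehyde, and C3 is a terminal methylene end.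

What shape does the saddle point take? The reacting atoms form a ring of six atoms there, a chair.

Before any energy is quoted, a sceptic asks what the number refers to. For this text, the level is B3LYP-D3(BJ)/def2-SVP in the gas phase and the energies are given in electronic energy, unless something else is named; a barrier is counted from the reactant at its lowest located minimum. The saddle point and the minima on both sides were optimised at that level, and every other level named below is a single point on those geometries.

How high is the barrier, and how does the number depend on the level named beside it? According to the calculation, the barrier in electronic energy above the reactant at its lowest located minimum in the gas phase, always with the saddle point and the minima on both sides as optimised at B3LYP-D3(BJ)/def2-SVP, comes to 28.5 kcal/mol at B3LYP-D3(BJ)/def2-SVP, 26.2 kcal/mol at B3LYP-D3(BJ)/6-31G(d), 26.3 kcal/mol at B3LYP-D3(BJ)/def2-TZVP, 33.9 kcal/mol at M06-2X/6-311+G(d,p), 35.8 kcal/mol at ωB97X-D/def2-SVP and 33.9 kcal/mol at ωB97X-D/def2-TZVP.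

What does the reaction energy come to? The geometry's own level yields a -11.8 kcal/mol reaction energy in electronic energy between the separate, relaxed molecules of the two sides at B3LYP-D3(BJ)/def2-SVP in the gas phase. Next in the list stands a -12.8 kcal/mol reaction energy in electronic energy between the separate, relaxed molecules of the two sides at B3LYP-D3(BJ)/6-31G(d)//B3LYP-D3(BJ)/def2-SVP in the gas phase. The third entry is a -11.4 kcal/mol reaction energy in electronic energy between the separate, relaxed molecules of the two sides at B3LYP-D3(BJ)/def2-TZVP//B3LYP-D3(BJ)/def2-SVP in the gas phase. With the next level the result is a -13.1 kcal/mol reaction energy in electronic energy between the separate, relaxed molecules of the two sides at M06-2X/6-311+G(d,p)//B3LYP-D3(BJ)/def2-SVP in the gas phase. Then comes a -14.7 kcal/mol reaction energy in electronic energy between the separate, relaxed molecules of the two sides at ωB97X-D/def2-SVP//B3LYP-D3(BJ)/def2-SVP in the gas phase. The remaining value is a -14.0 kcal/mol reaction energy in electronic energy between the separate, relaxed molecules of the two sides at ωB97X-D/def2-TZVP//B3LYP-D3(BJ)/def2-SVP in the gas phase.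

Which way, and by how much, does each level differ in the barrier from the level of the geometry? Taking the levels in the same order, going from B3LYP-D3(BJ)/def2-SVP to B3LYP-D3(BJ)/6-31G(d)//B3LYP-D3(BJ)/def2-SVP, in electronic energy in the gas phase, lowers the barrier, counted from the reactant at its lowest located minimum, by 2.3 kcal/mol. Likewise, going from B3LYP-D3(BJ)/def2-SVP to B3LYP-D3(BJ)/def2-TZVP//B3LYP-D3(BJ)/def2-SVP, in electronic energy in the gas phase, lowers the barrier, counted from the reactant at its lowest located minimum, by 2.2 kcal/mol. For the next level, going from B3LYP-D3(BJ)/def2-SVP to M06-2X/6-311+G(d,p)//B3LYP-D3(BJ)/def2-SVP, in electronic energy in the gas phase, raises the barrier, counted from the reactant at its lowest located minimum, by 5.5 kcal/mol. After that, going from B3LYP-D3(BJ)/def2-SVP to ωB97X-D/def2-SVP//B3LYP-D3(BJ)/def2-SVP, in electronic energy in the gas phase, raises the barrier, counted from the reactant at its lowest located minimum, by 7.3 kcal/mol. Finally, going from B3LYP-D3(BJ)/def2-SVP to ωB97X-D/def2-TZVP//B3LYP-D3(BJ)/def2-SVP, in electronic energy in the gas phase, raises the barrier, counted from the reactant at its lowest located minimum, by 5.4 kcal/mol.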